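How high is the barrier for this step at copper? The answer starts from the drawing: `[CuH:4]<-1(<-[C:2]2N(C)C(C)=C(N2C)C)<-[CH2:5]=[CH:3]1CN1CCN(CC1)CCCN/C(=N\C#N)c1ccncc1>>[Cu:4](<-[C:2]1N(C(C)=C(N1C)C)C)[C@H:3]([CH3:5])CN1CCN(CCCN/C(=N\C#N)c2ccncc2)CC1`. What happens here is the shift of a hydride from copper to the end carbon of a bound alkene. Arrows mark ligand atoms that lend electrons to the metal, and neighbouring carbons with arrows are held side-on as one unit. Read that way, the starting complex has H4 on Cu4 and a side-on alkene made of C3 and C5. At the start Cu4 holds a tetramethyl imidazolylidene carbene. C3 also carries the tail of the molecule, which runs through a saturated ring with two nitrogens and ends in a cyano-substituted amidine on an aromatic ring containing nitrogen. In the end drawing, Cu4 keeps the carbene through C2 and holds the alkyl carbon C3, while C5 has become a methyl group that contains the former H4. In the drawing C5-H4 forms, and Cu4-H4 and Cu4-C5 break.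

Which end of the alkene takes the hydrogen? The drawing set the direction of addition, the calculation did not find it, and the direction that puts Cu4 on C5 is not covered here. Did any other part of the molecule enter the calculation? No other reactive group of the molecule was tested. OrbMol v2 (a neural network potential) supplied the geometries and energies; OrbMol v2 approximates ωB97M-V/def2-TZVPD, and a small network taught at that level on similar steps corrected energies and geometries alike. All three points were computed with paired spins, as a singlet.

The shape can now be followed through the three points, beginning with the bond that gives up the hydrogen. In the reactant form Cu4-H4 is 1.56 Å, at the transition state 1.60 Å. Next comes the bond that receives it. C5-H4 moves from 1.58 Å at the transition state to 1.09 Å in the product form. The side-on hold then comes apart. Cu4-C5 is 2.01 Å in the reactant form, 2.01 Å at the transition state and 2.91 Å in the product form. The alkene carbons tell their own part of the story. At the transition state C3-C5 reads 1.45 Å; it is 1.39 Å in the reactant form and 1.53 Å in the product form. On the metal, the new alkyl bond and the carbene bond complete the picture. Cu4-C3 is 1.95 Å in the product form, and Cu4-C2 is 1.92 Å in the transition structure and 1.94 Å in the product form.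

The energies come last. Barriers are counted from the starting form, in gas-phase electronic energy. The step takes a climb of 14.0 kcal/mol to the saddle point. The barrier belongs to a single initial conformer. The second minimum sits 16.4 kcal/mol below the first, and that minimum then faces an activation barrier of 30.4 kcal/mol for the way back. One condition belongs beside these figures. The electronic energies include no zero-point energy, and a hydrogen moves in this step.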